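Chlorine sits on one reacting carbon and an aryl ring on another, one on each partner: `O=[C:3]=[CH:9]Cl.FC(F)(F)c1ccc([CH:2]=[O:6])cc1>>O=[C:3]1[C@H:9](Cl)[C@H:2](c2ccc(C(F)(F)F)cc2)[O:6]1`. Start with the ketene, `O=[C:3]=[CH:9]Cl`. C3 is its central carbon: it carries the oxygen that stays outside the ring in the product, and it is double-bonded to C9. C9 carries the chlorine and one hydrogen. Now the aldehyde, `FC(F)(F)c1ccc([CH:2]=[O:6])cc1`. C2 is the carbonyl carbon, with one hydrogen and the benzene ring on it, and O6 is the oxygen double-bonded to C2. The trifluoromethyl group stands para on that ring, at the position opposite the carbon that bears C2, so it sits on neither reacting atom.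

The product is `O=[C:3]1[O:6][C@@H:2](c2ccc(C(F)(F)F)cc2)[C@H:9]1Cl`, and it holds a four-membered ring. Go round that ring and you meet C3, C9, C2 and O6, then C3 again. Two new bonds are needed to close it. C9-C2 forms between the carbon with the chlorine and the carbon with the aryl ring. C3-O6 forms between the ketene's central carbon and the aldehyde oxygen. C9-C3 drops to a single bond, and C2-O6 drops to a single bond. Nothing leaves: every atom of both partners is still there in the product. C3 ends up with two oxygens, the outer one still double-bonded and O6 in the ring, an ester group inside the ring. C9 and C2 each end up with four different groups, and the drawing fixes both as stereocentres. The chlorine stays on C9 and the aryl ring stays on C2, now on neighbouring ring atoms.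

What does it cost to reach the saddle point of this step?

Energies are electronic, at B3LYP-D3(BJ)/def2-SVP; the barrier is counted from the complex of the two partners; each number in a solvent rests on single points at the gas-phase geometries and is set against the gas phase; 0.5 kcal/mol or less counts as about the same. The calculation finds a barrier of 19.4 kcal/mol in the gas phase. In the conductor-like model acetonitrile lowers the barrier by 2.1 kcal/mol and toluene lowers it by 1.0 kcal/mol. In SMD acetonitrile lowers the barrier by 2.9 kcal/mol and toluene lowers it by 1.4 kcal/mol. For acetonitrile SMD leaves the barrier 0.8 kcal/mol below the conductor-like model's, the larger of the two gaps between the models.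

Charges are IAO charges. As drawn, the labelled atoms are C3 and C9 of the ketene and C2 and O6 of the aldehyde; C9-C2 and C3-O6 form, and C9-C3 and C2-O6 drop to single bonds. The labelled atoms bear 0.11 e less charge, whatever its sign, at the transition state than at the reactant end of the path. In every 100 steps computed alike whose labelled atoms bear over 0.10 e less charge, signs aside, at the transition state, acetonitrile in the conductor-like model lowers the barrier in 30, raises it in 35 and leaves it about the same in 35: this step belongs to the 30 with the lower barrier; in SMD acetonitrile lowers this step's barrier.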